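In `O=[C:8]=[CH:1]Br.N#Cc1cccc([CH:6]=[O:5])c1>>N#Cc1cccc([C@@H:6]2[C@@H:1](Br)[C:8](=O)[O:5]2)c1` the bonds to be made are C1-C6 and C8-O5, and the double bonds to be reduced are C1-C8 and C6-O5.

As drawn, from left to right, this step is a [2+2] cycloaddition of a ketene with a carbonyl compound to a beta-lactone.

The ketene is `O=[C:8]=[CH:1]Br`, bromoketene. C8 is the central carbon of its two cumulated double bonds, joined to the unlabelled oxygen on one side and to C1 on the other, and C1 bears the bromine and one hydrogen. The carbonyl compound is `N#Cc1cccc([CH:6]=[O:5])c1`, an aromatic aldehyde. C6 is the aldehyde carbon: it bears one hydrogen and the benzene ring, and it is double-bonded to O5. On the ring, the cyano group stands meta to C6.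

C1-C6 forms between the bromine-bearing carbon of the ketene and the aldehyde carbon. C8-O5 forms between the central carbon of the ketene and the aldehyde oxygen. C1-C8 drops to a single bond, and C6-O5 drops to a single bond. The unlabelled oxygen stays double-bonded to C8, and the carbon-bromine bond, the cyano group and the benzene ring are untouched as drawn.

The product `N#Cc1cccc([C@@H:6]2[C@@H:1](Br)[C:8](=O)[O:5]2)c1` holds a new four-membered ring of C1, C6, O5 and C8. C8 is now the lactone carbonyl carbon, C1 bears bromine and hydrogen, C6 bears hydrogen and the cyano-substituted benzene ring, and C1 and C6 are both drawn as defined stereocentres.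

Geometries from B3LYP-D3(BJ)/def2-SVP; on them electronic energies in the gas phase, barriers from the separated molecules.

This step's barrier reads 16.5 kcal/mol at B3LYP/def2-SVP and 11.9 kcal/mol at B3LYP-D3(BJ)/def2-SVP, a move by -4.6 kcal/mol.

Its class, 357 steps computed alike, has a median of -5.8 kcal/mol for that change, with eight of ten from -7.6 kcal/mol to -4.4 kcal/mol: this step lies inside that span.

In eight of ten or more of these steps the class's median, added to the barrier at B3LYP/def2-SVP, gave the barrier at B3LYP-D3(BJ)/def2-SVP to within 1.8 kcal/mol: on a next step of the class computed alike allow for that much.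

For this step the sum is 10.7 kcal/mol and the barrier at B3LYP-D3(BJ)/def2-SVP 11.9 kcal/mol: 1.2 kcal/mol apart, within the allowance.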